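How high is the barrier to turning this amide about its carbonyl-nitrogen bond? We put the drawing on the board: `[N:6]([CH2:1]C(C)C)([CH2:3]C(C)C)[C:7](/[CH:2]=[CH:5]/C1CCc2ccccc2C=1c1ccccc1)=[O:4]` Nitrogen N6 carries isobutyl arms through C1 and C3, and carbonyl carbon C7 bonds to O4 and to the alkene carbon C2, whose partner C5 carries a dihydronaphthalene ring that bears a phenyl group. We read the moving part as C7-N6. What happens here is a rotation around the carbon-nitrogen bond of a tertiary amide. We follow the arms on N6 as they swing past O4. The source of both energies and geometries is a neural network potential, OrbMol v2.

The forecaster saw the structures, the kind of step and a remark on the starting form, and no number. It reasoned that C7-N6 was an amide bond with partial double-bond character, and that turning it had to break the overlap between the nitrogen lone pair and the carbonyl. It judged that the motion swapped equivalent isobutyl arms, and it took the ends to be almost equal in energy, apart from small details in the remote arms. It began from a plain gas-phase dialkyl amide and looked for what would bring the barrier below that mark, and it found the first cause in the carbonyl, which also drew on the alkene and the dihydronaphthalene diene beyond it and loosened the hold of the nitrogen on C7. It reckoned that the branched arms crowded each other and the vinyl hydrogen in the planar form, and that twisting would release this as the nitrogen pyramidalized. It also thought the link between carbonyl and alkene survived at the saddle and might even strengthen. At the saddle it pictured a pyramidal nitrogen with its lone pair roughly perpendicular to the carbonyl pi system, C7-N6 stretched toward a single bond and the carbonyl tightened a little.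

Now we read the calculation, geometry first. The side of O4 is held by C3 at the start and by C1 at the end. C3 and C1 are alike in the drawing, so any gap between the ends comes from the shape of the rest. The torsion angle O4-C7-N6-C1 moves from about 165° at the start to 61° at the saddle point and to about -5° at the end, and the torsion O4-C7-N6-C3 is about -5° at the start, -79° at the saddle and about -170° at the end. At the saddle point C3 and C1 straddle the carbonyl plane and lean toward O4. C7-N6 stands at 1.43 Å at the transition state, against 1.36 Å at the start and 1.37 Å at the end. The guess of 1.45 Å for the axis at the transition state was 0.02 Å too long. The angle sum at N6 moves from 359° through about 345° at the saddle to 359°. At the start C7-O4 is 1.22 Å, at the transition state 1.21 Å, at the end 1.23 Å. The group joined through C7-C2 turns as well: the departure from flat about C7-C2 passes from about 55° through about 5° at the saddle point to about 50°. OrbMol v2 aims to copy ωB97M-V with def2-TZVPD.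

We turn to the energy. Gas-phase electronic energy is meant, measured from the first minimum. The swing of the arms past O4 meets a 13.4 kcal/mol barrier. The path started from a single starting conformer. On the barrier the forecaster gave 13.5 kcal/mol, which is 0.1 kcal/mol too high. End minus start comes to 0.3 kcal/mol, and the two count as level. Only one of the two paths over the top was followed.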